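`C[C:2]1(N)[CH2:5][C:9](O)(O)[CH2:6]1`

Let us draw the ring of atoms in which the bonds change: C2, C5, C9 and C6, joined in that order and closed back onto C2. In the starting molecule `C[C:2]1(N)[CH2:5][C:9](O)(O)[CH2:6]1` these four carbons are the cyclobutane itself. C2 carries a methyl group and an amino group, C9 carries two hydroxyl groups, and C5 and C6 are the two methylene corners between them.

Now we read the products, `O[C:9](O)=[CH2:5]` and `C[C:2](N)=[CH2:6]`. C9 keeps C5 and its two hydroxyl groups; C2 keeps C6, its methyl group and its amino group. So the cut runs across the ring. C9-C6 breaks and C2-C5 breaks. In the same step C9-C5 rises to a double bond and C2-C6 rises to a double bond. One molecule becomes two alkenes, and at the saddle point the reacting atoms form a ring of four atoms, the same four carbons we started with.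

What do we want to know at this point? How high is the climb from the cyclobutane to that saddle point? And how does the number we write on the board depend on the level at which we evaluate it?

Before any energy goes on the board we fix our convention: unless something else is named, an energy here is an electronic energy at B3LYP-D3(BJ)/def2-SVP in the gas phase, and a barrier is counted from the minimum at the reactant end of the path. That is also the level at which the saddle point and the minima on both sides were optimised; every other level we quote is a single point on those structures.

For the climb itself, with the saddle point and the minima on both sides kept as optimised at B3LYP-D3(BJ)/def2-SVP, the barrier in electronic energy above the minimum at the reactant end of the path in the gas phase comes to 65.8 kcal/mol at B3LYP-D3(BJ)/def2-SVP, 67.2 kcal/mol at B3LYP/def2-SVP, 72.3 kcal/mol at M06-2X/def2-TZVP and 73.6 kcal/mol at ωB97M-V/def2-TZVP.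

Next to the barrier we put the energy of the step as a whole. At the geometry's own level we write a reaction energy in electronic energy between the minima at the two ends of the path at B3LYP-D3(BJ)/def2-SVP in the gas phase that comes to 4.3 kcal/mol. Below it goes a reaction energy in electronic energy between the minima at the two ends of the path at B3LYP/def2-SVP//B3LYP-D3(BJ)/def2-SVP in the gas phase that comes to 3.2 kcal/mol. Then comes a reaction energy in electronic energy between the minima at the two ends of the path at M06-2X/def2-TZVP//B3LYP-D3(BJ)/def2-SVP in the gas phase that comes to 7.2 kcal/mol. The fourth entry is a reaction energy in electronic energy between the minima at the two ends of the path at ωB97M-V/def2-TZVP//B3LYP-D3(BJ)/def2-SVP in the gas phase that comes to 9.9 kcal/mol.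

Now the shifts of the barrier against the geometry's own level, in the same order of levels. To begin, going from B3LYP-D3(BJ)/def2-SVP to B3LYP/def2-SVP//B3LYP-D3(BJ)/def2-SVP, in electronic energy in the gas phase, raises the barrier, counted from the minimum at the reactant end of the path, by 1.4 kcal/mol. Next, going from B3LYP-D3(BJ)/def2-SVP to M06-2X/def2-TZVP//B3LYP-D3(BJ)/def2-SVP, in electronic energy in the gas phase, raises the barrier, counted from the minimum at the reactant end of the path, by 6.5 kcal/mol. And finally, going from B3LYP-D3(BJ)/def2-SVP to ωB97M-V/def2-TZVP//B3LYP-D3(BJ)/def2-SVP, in electronic energy in the gas phase, raises the barrier, counted from the minimum at the reactant end of the path, by 7.8 kcal/mol.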